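`C=C[N:1]([C:8](=C)N)[CH2:6][N:7](N)N`

Start with what hangs on the reacting atoms. N1 is an amine nitrogen carrying three carbons: a vinyl group, the methylene carbon C6 and the alkene carbon C8. C8 also bears an amino group and a terminal methylene. On the far side of C6 stands N7, which carries two amino groups of its own, giving a chain of three nitrogens with N7 in the middle. Both reacting carbons are bound to N1 in the reactant, and N7 is bound to C6 alone. As drawn, the step reads `C=C[N:1]([C:8](=C)N)[CH2:6][N:7](N)N>>C=C[N:1]=[CH2:6].C=[C:8](N)[N:7](N)N`. The steps of one class all share one pattern of changing bonds between the same elements; in this step a carbon-nitrogen bond forms, two carbon-nitrogen bonds break and a carbon-nitrogen single bond becomes a double bond; the members are steps that start from one molecule, taken from a public data set and computed anew. Membership goes by the changing bonds and by which of them share an atom, not by what else the molecule bears; the largest member has 10 non-hydrogen atoms. The reactant is an open chain with no charges drawn on it, and it splits into two neutral molecules. Two bonds break: C8-N1, which ties the amino-bearing alkene carbon to the central nitrogen, and N7-C6, which ties the methylene to the nitrogen chain. One bond forms: N7-C8 is the new bond, between the two atoms that give up those partners. C6-N1 rises to a double bond. At the saddle point the reacting atoms N1, C6, N7 and C8 form a ring of four atoms. One product is the imine `C=C[N:1]=[CH2:6]`, in which N1 now has a double bond to C6. The other is `C=[C:8](N)[N:7](N)N`, in which C8 bears N7 in place of N1. The geometries come from B3LYP-D3(BJ)/def2-SVP; the barriers, electronic energies in the gas phase, count from the minimum at the reactant end of the path. Between B3LYP-D3(BJ)/def2-SVP and ωB97M-V/def2-TZVP this step's barrier moves by +1.9 kcal/mol: from 59.8 kcal/mol to 61.7 kcal/mol. Among the 162 steps of its class computed alike the median move is +0.1 kcal/mol; between -2.4 kcal/mol and +4.5 kcal/mol lie eight of ten: this step lies inside that span. A small median move, +0.1 kcal/mol: the allowance is what to mind; for a next step computed alike expect the barrier at ωB97M-V/def2-TZVP within 4.4 kcal/mol of its barrier at B3LYP-D3(BJ)/def2-SVP plus the class's median: of the steps counted, eight of ten or more bear that out. This step's own two misses: 1.9 kcal/mol with nothing added, 1.8 kcal/mol with the median added (59.9 kcal/mol against 61.7 kcal/mol); the second is within the allowance. This step belongs to the 162 steps counted.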